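How high is the barrier of this step, and how far does the number differ from one level of theory to another?

Start with the ring of atoms in which the bonds change, and read it from the reaction as drawn: `CC/[CH:4]=[N+:2](/C)[O-:5].FC[C:9]#[CH:1]>>CC[C@@H:4]1[N:2](C)[O:5][C:9](CF)=[CH:1]1`. At the saddle point the reacting atoms form a ring of five atoms: C4, N2, O5, C9 and C1. On the left, C4 carries an ethyl group and a hydrogen and is double-bonded to N2. N2 carries a methyl group and the positive charge, and O5, bonded to N2, carries the negative charge. The partner has a triple bond between C9, which bears the fluoromethyl group, and C1, which bears a hydrogen. Two bonds form, C4-C1 and O5-C9. C4-N2 drops to a single bond. C1-C9 is drawn triple on the left and double on the right. The product shows no formal charge on N2 or O5. As drawn, from left to right, this step is a 1,3-dipolar cycloaddition of a nitrone to an alkyne.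

The saddle point and the minima on both sides were optimised at B3LYP-D3(BJ)/def2-SVP, and each other level is a single point on those geometries. That leaves three questions. How high is the barrier at the level of the geometries? What do the other two levels give? And how far does each of them stand from the first number? One convention for all that comes: unless the sentence names something else, read every energy as electronic energy at B3LYP-D3(BJ)/def2-SVP in the gas phase and every barrier as measured from the separated molecules.

For the step as drawn, the calculation finds a 5.6 kcal/mol barrier in electronic energy above the separated molecules at B3LYP-D3(BJ)/def2-SVP in the gas phase. A single point on the same set of geometries gives an 8.3 kcal/mol barrier in electronic energy above the separated molecules at ωB97X-D/def2-SVP//B3LYP-D3(BJ)/def2-SVP in the gas phase. The remaining single point gives a 10.5 kcal/mol barrier in electronic energy above the separated molecules at ωB97M-V/def2-TZVP//B3LYP-D3(BJ)/def2-SVP in the gas phase.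

Now the reaction energies, taken in the same order of levels. The calculation reports a -51.5 kcal/mol reaction energy in electronic energy between the separate, relaxed molecules of the two sides at B3LYP-D3(BJ)/def2-SVP in the gas phase. Next comes a -56.8 kcal/mol reaction energy in electronic energy between the separate, relaxed molecules of the two sides at ωB97X-D/def2-SVP//B3LYP-D3(BJ)/def2-SVP in the gas phase. The third entry is a -52.0 kcal/mol reaction energy in electronic energy between the separate, relaxed molecules of the two sides at ωB97M-V/def2-TZVP//B3LYP-D3(BJ)/def2-SVP in the gas phase.

That brings us back to your question of how far the barrier differs, again in the same order. With B3LYP-D3(BJ)/def2-SVP as the reference, ωB97X-D/def2-SVP//B3LYP-D3(BJ)/def2-SVP gives a barrier, counted from the separated molecules, that is 2.7 kcal/mol higher, in electronic energy in the gas phase. With B3LYP-D3(BJ)/def2-SVP as the reference, ωB97M-V/def2-TZVP//B3LYP-D3(BJ)/def2-SVP gives a barrier, counted from the separated molecules, that is 4.9 kcal/mol higher, in electronic energy in the gas phase.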